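`Cc1ccc(S(=O)(=O)N2C(=O)CC[C@H]2[C:6](CCl)=[O:5])cc1.[RuH:3]<-1<-2<-3<-4<-56(<-[cH]7[cH]1[cH]5[cH]4[cH]3[cH]72)<-[NH2:4]CC[N]6S(c1ccc(cc1)C)(=O)=O`

On both sides of this step the ligand frame on Ru3, the chloromethyl group and the ring amide of the substrate stay in place, as the drawing shows: `Cc1ccc(S(=O)(=O)N2C(=O)CC[C@H]2[C:6](CCl)=[O:5])cc1.[RuH:3]<-1<-2<-3<-4<-56(<-[cH]7[cH]1[cH]5[cH]4[cH]3[cH]72)<-[NH2:4]CC[N]6S(c1ccc(cc1)C)(=O)=O>>Cc1ccc(S(=O)(=O)N2C(=O)CC[C@H]2[C@H:6](CCl)[OH:5])cc1.[Ru:3]<-1<-2<-3<-4<-56([N](S(=O)(c7ccc(C)cc7)=O)CC[NH:4]6)<-[cH]6[cH]1[cH]5[cH]4[cH]3[cH]62`. What happens here is the reduction of a carbonyl group by a ruthenium hydride and the amine bound beside it. The ligands of Ru3 at the start include benzene and a tosylated ethylenediamine. Ru3 also holds H3 and N4, N4 holds H4, and O5 sits on C6 as a ketone oxygen. By the drawing, C6-H3 and O5-H4 form, and Ru3-H3 and N4-H4 break. The source of both energies and geometries is OrbMol v2 (a neural network potential). At the start and at the end the two molecules form one complex.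

The forecaster had the structures, the type of step, the method and a remark on the start, and no number. The forecaster judged H3 somewhat less hydridic on a benzene ring than on a methylated arene, but it reasoned that the chloromethyl group and the carbon bearing the tosylated ring nitrogen both withdrew electron density and made C6 very electrophilic. It expected O5 to accept a hydrogen bond from the polarised N4-H4 bond, which would pre-organise the two atoms in the starting form. It also allowed the benzene ring a weak attractive contact with the polar groups or the tosyl ring of the substrate. It predicted one concerted, asynchronous, outer-sphere event in which the hydride led and the proton followed, with an early saddle point for so activated a ketone. It reasoned that only a small reorganisation of the partners was needed, and it pictured C6-H3 still long and Ru3-H3 stretched only a little. It weighed the cost of forming an unsaturated amido metal fragment, stabilised by nitrogen donation, against the unusually large gain from reducing an electron-poor ketone and the hydrogen bond that the alcohol could keep to the amido nitrogen or a sulfonyl oxygen, and it judged the step mildly exothermic.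

The answer now turns to the calculation, energies first. OrbMol v2 approximates ωB97M-V/def2-TZVPD; a small network taught at this level on like steps corrected its electronic energies. Zero-point energy is not part of the electronic energies, and a hydrogen moves in this step. Barriers count from the starting form, in gas-phase electronic energy. The step faces an 11.9 kcal/mol barrier. A single arrangement and conformer of the partners was followed, and a lower one may exist. The guess for the barrier, 7.0 kcal/mol, turned out 4.9 kcal/mol too low. Counted from the start, the final form is 1.1 kcal/mol lower, and for end minus start the guess was -5.0 kcal/mol, 3.9 kcal/mol too low. The final form carries a return barrier of 13.0 kcal/mol.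

Which transfer leads? The hydride still bridges metal and carbon at the saddle point, nearer to carbon, while the proton is on the move. C6-H3 is 1.20 Å at the top of the barrier, and on C6-H3 at the saddle point the forecaster gave 1.60 Å, which is 0.40 Å too long. Ru3-H3 is 2.03 Å at the top of the barrier, and on Ru3-H3 at the saddle the forecaster said 1.70 Å, which is 0.33 Å too short. At the top of the barrier N4-H4 stands at 1.12 Å, and O5-H4 is 1.42 Å at the top of the barrier. O5-C6 measures 1.32 Å at the top of the barrier, and at the top of the barrier Ru3-N4 comes to 2.09 Å. The angle Ru3-H3-C6 measures 146° at the top of the barrier, and the angle N4-H4-O5 is 164° at the top of the barrier.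

The answer ends with its limits. Bond lengths at the start and the end are left out, as too few were checked. A stop on the way, at an ion pair in which only the hydride has moved, is not ruled out by this method, and it would mean a second saddle point. Just this step of the cycle was computed.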